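`[H]/N=[C:4](/[C:7](C)=[N:9]/C)[N:5](N)N`

In the reactant, C4 carries an imine nitrogen with one hydrogen and is bonded to N5, which bears two amino groups; the neighbouring C7 carries a methyl group and a double bond to N9, and N9 bears a methyl group of its own: `[H]/N=[C:4](/[C:7](C)=[N:9]/C)[N:5](N)N>>C[N:9]([C:7](C)=[C:4]=N)[N:5](N)N`. Sorted by what happens to the bonds, this step stands with steps that start from one molecule, from a public data set, recomputed alike, in which likewise a nitrogen-nitrogen bond forms, a carbon-nitrogen bond breaks, a carbon-carbon single bond becomes a double bond and a carbon-nitrogen double bond becomes a single bond. In the steps of one class the same bonds change and the same ones share an atom; the members have at most 9 non-hydrogen atoms. The reactant is an open-chain diimine in which C4-C7 joins the two carbon-nitrogen double bonds, and N5 is the central atom of a chain of three nitrogens attached to C4. N5 and N9 share no bond, with C4 and C7 between them. In this step the chain of three nitrogens shifts from C4 to N9: N5-C4 breaks and N5-N9 forms. C4-C7 rises to a double bond, and C7-N9 drops to a single bond. At the saddle point the reacting atoms C4, C7, N9 and N5 form a ring of four atoms. The product is a ketenimine: C4 now has two neighbours, C7 and its nitrogen, each joined by a double bond; N9 has three single bonds, to its methyl group, C7 and N5; and N5 bears three nitrogens. Electronic energies in the gas phase, barriers from the minimum at the reactant end of the path; both levels on geometries from B3LYP-D3(BJ)/def2-SVP. The barrier of this step: 72.9 kcal/mol at B3LYP-D3(BJ)/def2-SVP; 77.7 kcal/mol at ωB97M-V/def2-TZVP; the move, +4.8 kcal/mol. Over 67 steps of the class, computed alike, that change has a median of +2.0 kcal/mol; its middle eight tenths run from -0.9 kcal/mol to +4.8 kcal/mol: this step lies at the upper edge of that span. A median move of +2.0 kcal/mol is less than the scatter around it: the allowance counts for more than the median; for a next step computed alike expect the barrier at ωB97M-V/def2-TZVP within 2.9 kcal/mol of its barrier at B3LYP-D3(BJ)/def2-SVP plus the class's median: eight of ten or more of the counted steps lay inside. This step's own barriers, 72.9 kcal/mol at B3LYP-D3(BJ)/def2-SVP and 77.7 kcal/mol at ωB97M-V/def2-TZVP, differ by 4.8 kcal/mol; with the median added the sum reads 74.9 kcal/mol and misses by 2.8 kcal/mol: within the allowance. The 67 steps counted include this step.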